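`C[N+:4](C)([CH2:3][CH3:2])[O-:6]`

Let us start where the forecaster starts, with nothing but the drawn structures in front of us. The forecaster pictured the oxide oxygen O6 reaching over to the hydrogen H2 on C2, and it reasoned that everything would happen in one pass around a ring, with no intermediate needed.

We can check the bookkeeping on the board. The reactant is `C[N+:4](C)([CH2:3][CH3:2])[O-:6]`, with a formal positive charge on N4 and a formal negative charge on O6. The products are `[CH2:2]=[CH2:3]` and `C[N:4](C)[OH:6]`, both drawn without formal charges. H2-O6 forms, H2-C2 breaks, C3-N4 breaks, and C2-C3 rises to a double bond. The reacting atoms O6, N4, C3, C2 and H2 close a ring of five.

Now the forecaster's reasoning toward a barrier. The forecaster held that the two methyl groups on N4 would be spectators. It reasoned that the ethyl fragment carries nothing that would help the removal of H2, and that the emerging alkene would gain no stabilization from conjugation. The forecaster argued that this should push the barrier toward the upper end for cyclic eliminations of this kind. It thought, on the other side, that a strongly basic oxygen and a good leaving nitrogen would keep the cost in check.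

For the geometry, the forecaster expected a fairly synchronous ring, with H2 roughly midway in its transfer. It reasoned that the basic oxygen would let the bond to nitrogen give way while the hydrogen is still in flight, so it expected H2 to sit slightly closer to O6 than to C2. The forecaster concluded that the transition state would be central.

So what does the calculation give us? We look at geometry first. At the start we have an H2-C2 distance of 1.10 Å at the reactant end of the path and a C3-N4 distance of 1.53 Å. The saddle point shows H2-O6 at 1.25 Å and H2-C2 at 1.37 Å and C3-N4 at 2.04 Å at the transition state. It carries a single imaginary frequency of 1225i cm-1. If we ask what moves in that mode, of the stretching of the three forming and breaking bonds in the imaginary mode, H2-O6 makes up 51%, and of the stretching of the three forming and breaking bonds in the imaginary mode, H2-C2 makes up 49%.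

How far has each bond come? A word on definitions before we go on: the bond orders are of Wiberg's kind, in the IAO basis and the charges are IAO charges, at B3LYP-D3(BJ)/def2-SVP. The calculation gives H2-O6 with a bond order of 0.44 at the transition state, H2-C2 with a bond order of 0.45 and C3-N4 with a bond order of 0.42. The carbon-carbon link appears as C2-C3 with a bond order of 1.39. Across the ring, at the transition state, H2-O6, H2-C2 and C3-N4 are about equally far along, and on average the three forming and breaking bonds stand at 53% of their change in bond order at the transition state.

The charges are worth a glance as well. On the oxygen the calculation gives -0.72 e on O6 at the reactant end of the path and then -0.49 e on O6 at the transition state. On the nitrogen it gives 0.29 e on N4 at the reactant end of the path and then 0.12 e on N4 at the transition state.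

Now we need an energy, and with it a convention: barriers are counted from the reactant at its lowest located minimum; unless something else is named they are given in electronic energy, in the gas phase, at M06-2X/def2-TZVP//B3LYP-D3(BJ)/def2-SVP. The calculation gives a 28.6 kcal/mol barrier in electronic energy above the reactant at its lowest located minimum at M06-2X/def2-TZVP//B3LYP-D3(BJ)/def2-SVP in the gas phase. For the whole step it gives a reaction energy of 10.7 kcal/mol in electronic energy between the separate, relaxed molecules of the two sides at M06-2X/def2-TZVP//B3LYP-D3(BJ)/def2-SVP in the gas phase.

We can now go through the guesses one at a time. On the height of the climb: the blind forecast of 28.0 kcal/mol for the barrier in electronic energy above the reactant at its lowest located minimum at M06-2X/def2-TZVP//B3LYP-D3(BJ)/def2-SVP in the gas phase came out 0.6 kcal/mol too low, which counts as a hit. On the bond being made: the blind forecast of 1.28 Å for H2-O6 at the transition state came out 0.03 Å too long, which counts as a hit. On the bond being given up by carbon: the forecast of 1.32 Å for H2-C2 came out 0.05 Å too short, which counts as a hit. On where the saddle point lies along the path: the blind forecast that the transition state would be central holds: the transition state is central.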